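Look first at what is drawn. In the nitrone `CC(=O)/[CH:6]=[N+:3](/C)[O-:7]` the carbon C6 carries an acetyl group and a hydrogen, and it is double-bonded to N3. That nitrogen carries a methyl group and the oxygen O7, with a formal positive charge on N3 and a formal negative charge on O7. In the alkyne `CC(C)(C)[C:5]#[CH:4]` the triple bond joins C5, which carries a tert-butyl group, to C4, which carries a hydrogen.

What can these two molecules do? C6 and O7 each take one end of the triple bond, and you have two ways to pair them. On the substituted carbon at carbon path, drawn as `CC(=O)/[CH:6]=[N+:3](/C)[O-:7].CC(C)(C)[C:5]#[CH:4]>>CC(=O)[C@@H:6]1[N:3](C)[O:7][CH:4]=[C:5]1C(C)(C)C`, C6-C5 forms and O7-C4 forms. On the substituted carbon at oxygen path, drawn as `CC(=O)/[CH:6]=[N+:3](/C)[O-:7].CC(C)(C)[C:5]#[CH:4]>>CC(=O)[C@@H:6]1[N:3](C)[O:7][C:5](C(C)(C)C)=[CH:4]1`, C6-C4 forms and O7-C5 forms. On both paths C6-N3 drops to a single bond and C4-C5 drops to a double bond. In both transition states the reacting atoms form a ring of five atoms, and the acetyl group is s-trans.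

Which pairing would you pick from the structures alone? The forecaster reasoned that the tert-butyl group would raise the occupied orbital of the alkyne and put its larger coefficient on C4. It thought that the acetyl group would make the nitrone electron-poor, with its empty orbital largest at C6. Orbital matching should then pair C6 with C4 and leave O7 to C5. The forecaster argued that the tert-butyl group would have to approach the acetyl-bearing C6 on the substituted carbon at carbon path. It expected that the same group would approach the lone oxygen O7 on the other path. The forecaster judged that these two effects would reinforce each other, and it expected that the substituted carbon at oxygen barrier would lie clearly below the other.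

Energies are given in electronic energy at ωB97M-V/def2-TZVP//B3LYP-D3(BJ)/def2-SVP in the gas phase and a barrier is counted from the separated molecules, unless something else is named. The blind forecast that the substituted carbon at oxygen path would have the lower barrier holds: the barrier in electronic energy above the separated molecules at ωB97M-V/def2-TZVP//B3LYP-D3(BJ)/def2-SVP in the gas phase on the substituted carbon at oxygen path, 10.4 kcal/mol, is lower than that on the substituted carbon at carbon path, 13.7 kcal/mol. On the size of the gap, the blind forecast of 3.0 kcal/mol for the gap by which the substituted carbon at oxygen path would lie below the other, both barriers taken in electronic energy above the separated molecules at ωB97M-V/def2-TZVP//B3LYP-D3(BJ)/def2-SVP in the gas phase, came out 0.3 kcal/mol too small, which counts as a hit.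

How far have the new bonds come at the two transition states? By bond order is meant the Wiberg bond order in the IAO basis, at B3LYP-D3(BJ)/def2-SVP. Take the paths in turn. C6-C5 has covered 30% of the way to its product bond order at the transition state of the substituted carbon at carbon path, and O7-C4 has covered 34% of the way to its product bond order. O7-C4 and C6-C5 are about equally far along at the transition state of the substituted carbon at carbon path. Now the other path: C6-C4 has covered 35% of the way to its product bond order at the transition state of the substituted carbon at oxygen path, and O7-C5 has covered 28% of the way to its product bond order.

Now set the two barriers against each other: the substituted carbon at oxygen path is favoured over the substituted carbon at carbon path, of the paths computed, and the barrier in electronic energy above the separated molecules at ωB97M-V/def2-TZVP//B3LYP-D3(BJ)/def2-SVP in the gas phase of the substituted carbon at oxygen path lies 3.3 kcal/mol below that of the substituted carbon at carbon path.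

What sets the two transition states apart? Start with the overall progress: the mean share of their change in bond order that the two forming bonds have made at the transition state of the substituted carbon at carbon path, 32%, and that at the transition state of the substituted carbon at oxygen path, 31%, are about the same. Where on the path do they sit? The transition state is early in both paths. For the balance between the two forming bonds, look at the synchronicity: the synchronicity at the transition state of the substituted carbon at oxygen path, 0.88, is smaller than that at the transition state of the substituted carbon at carbon path, 0.94. And what about the products? In the calculation, the reaction energy in electronic energy between the separate, relaxed molecules of the two sides at ωB97M-V/def2-TZVP//B3LYP-D3(BJ)/def2-SVP in the gas phase on the substituted carbon at oxygen path, -52.5 kcal/mol, is lower than that on the substituted carbon at carbon path, -48.3 kcal/mol. Finally, look at the barriers from the method used for the geometries: the barrier in electronic energy above the separated molecules at B3LYP-D3(BJ)/def2-SVP in the gas phase on the substituted carbon at carbon path, 8.7 kcal/mol, is higher than that on the substituted carbon at oxygen path, 6.4 kcal/mol.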